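`N#C[C:7]#[N+:2][O-:1].O=C1C=C(F)C(=O)[CH:5]=[CH:8]1`

The bonds change in a ring of five atoms: C7, N2 and O1 of one molecule, C5 and C8 of the other. The nitrile oxide `N#C[C:7]#[N+:2][O-:1]` has a formal negative charge on O1 and a formal positive charge on N2, and N2 is triply bonded to C7. C7 also bears a cyano group, and no bond of that group changes.

The other molecule, `O=C1C=C(F)C(=O)[CH:5]=[CH:8]1`, is a fluorinated para-benzoquinone. Its six-membered ring holds two carbonyl groups opposite each other and two carbon-carbon double bonds. One of these double bonds is C5-C8, and C5 and C8 each carry one hydrogen. The other double bond has fluorine on one carbon and hydrogen on its neighbour. The fluorine therefore stands on neither reacting carbon. C5 is bonded to the carbonyl carbon whose other ring neighbour is the fluorine-bearing carbon, while C8 is bonded to the carbonyl carbon on the side of the ring hydrogen.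

In this step, C7-C5 forms as a new bond and O1-C8 forms as a new bond. C5-C8 drops to a single bond, and C7-N2 drops to a double bond. As drawn, no bond breaks.

The product, `N#C[C:7]1=[N:2][O:1][C@@H:8]2C(=O)C=C(F)C(=O)[C@H:5]12`, is a fused bicycle. Its five-membered ring, an isoxazoline, runs through C7, N2, O1, C8 and C5, and it shares the C5-C8 bond with the six-membered ring. The cyano group stays on C7, which is now bonded to C5. Each of C5 and C8 keeps its hydrogen and its neighbouring carbonyl group. The fluorine stays on its carbon in the remaining ring double bond, one carbonyl carbon away from C5.

For this reaction's class there is a card, counted over 54 reactions that we computed ourselves; as drawn, each is a 1,3-dipolar cycloaddition of a nitrile oxide to an alkene, and each has a path that joins its two ends; all of them pair a nitrile oxide with a doubly activated cyclic alkene. The level is ωB97M-V/def2-TZVP//B3LYP-D3(BJ)/def2-SVP in the gas phase, the energies are electronic, and a barrier counts from the separated molecules. The card's median barrier is 7.4 kcal/mol, and eight of ten of its barriers lie between 5.1 kcal/mol and 12.6 kcal/mol. Tried on its own members, each left out in turn, the median of the others misses the calculated barrier by 2.3 kcal/mol on the mean; 56% of these estimates lie within two kcal/mol. For this reaction the estimate, the median of the other members, is 7.3 kcal/mol. The barrier from the calculation itself is 13.1 kcal/mol. Against the card's middle eight tenths this barrier lies over the span's upper end. At 5.8 kcal/mol too low, the estimate's miss is larger than the card's mean error of 2.3 kcal/mol. At the saddle point, C7-C5 measures 2.11 Å to 2.24 Å in eight of ten of the card's reactions, 2.16 Å by the card's estimate and 2.18 Å in the calculation; O1-C8 measures 2.20 Å to 2.38 Å in eight of ten of the card's reactions, 2.29 Å by the card's estimate and 2.29 Å in the calculation. The saddle point is early, judged by how far the bond changes have come.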